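Take a look at the two partners with me. In `C/[N+:6]([CH2-:8])=[CH:1]/C`, the positive nitrogen N6 carries a methyl group and two carbons: C8, a methylene end with the formal negative charge, and C1, which bears one hydrogen and a methyl group and is joined to N6 by a double bond. In `C[C:7](CC#N)=[CH2:3]`, you find a double bond between C3, a methylene end, and C7, which carries a methyl group and a methylene group that in turn carries the cyano group. So the cyano group stands one carbon away from C7, and you will find it unchanged on the other side of the arrow.

Here is the step as drawn: `C/[N+:6]([CH2-:8])=[CH:1]/C.C[C:7](CC#N)=[CH2:3]>>C[N:6]1[CH2:8][CH2:3][C@@:7](C)(CC#N)[C@H:1]1C`.

The step drawn here, read from left to right, is a 1,3-dipolar cycloaddition of an azomethine ylide to an alkene.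

Which atoms meet which? The labels tell you at once. Two bonds form, C1-C7 and C8-C3. C1-N6 drops to a single bond, and so does C7-C3. The product holds a five-membered ring with one nitrogen in it. Going round that ring, you meet N6, C8, C3, C7 and C1. What does C7 carry in the end? Four carbons: its methyl group, its side chain, C1 and C3.

Now let us walk along the path, and you need two conventions for that. For the energies, energies are given in electronic energy at B3LYP-D3(BJ)/def2-SVP in the gas phase and a barrier is counted from the complex of the two partners, unless something else is named. For the bonds, the bond orders are of Wiberg's kind, in the IAO basis.

In this calculation, the path has a single stage. The transition state computed here is endo, with methyl as the reference group on the alkene, and its reacting atoms form a ring of five atoms.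

Where does the transition state lie? 36% of the stretch of the path in which the bonds change lies before the transition state.

Look at C1-C7 and C8-C3 at that spot: once 36% of the stretch of the path in which the bonds change lies behind, the electronic energy at B3LYP-D3(BJ)/def2-SVP in the gas phase has come to 6.0 kcal/mol above the complex of the two partners; C1-C7 measures 2.47 Å (bond order 0.26), C8-C3 measures 2.42 Å (0.31).

How high is the climb? The calculation gives a barrier that comes to 6.0 kcal/mol in electronic energy above the complex of the two partners at B3LYP-D3(BJ)/def2-SVP in the gas phase. Beside it stands a barrier that comes to 8.1 kcal/mol in electronic energy above the complex of the two partners at ωB97M-V/def2-TZVP//B3LYP-D3(BJ)/def2-SVP in the gas phase.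

Is this transition state early or late? Early or late is judged here by the bond orders: on average the two forming bonds have come 27% of their way at the transition state (early under 40%, late over 60%), which makes it early; the place on the way, in per cent of the stretch, is a second measure.

Take C1-C7 and C8-C3 again: once 97% of the stretch of the path in which the bonds change lies behind, the electronic energy at B3LYP-D3(BJ)/def2-SVP in the gas phase has come to 41.4 kcal/mol below the complex of the two partners; C1-C7 measures 1.73 Å (bond order 0.89), C8-C3 measures 1.64 Å (0.96).

The path goes on beyond the point at 97% of that stretch: the energy there is still 15.8 kcal/mol above the minimum at the product end of the path.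

Overall the step comes with a reaction energy that comes to -57.2 kcal/mol in electronic energy between the minima at the two ends of the path at B3LYP-D3(BJ)/def2-SVP in the gas phase.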